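Notes to self on the fragmentation `[H]/[N:1]=[C:3](\C)[O:9][NH:4][OH:2]>>C[C:3]([NH2:1])=[O:9].[O:2]=[NH:4]`. The forecaster saw only the drawn structures, the list of bonds that change, the level and the medium; no number of the calculation was in view.

What anyone can read off the drawing: the reactant `[H]/[N:1]=[C:3](\C)[O:9][NH:4][OH:2]` splits into `C[C:3]([NH2:1])=[O:9]` and `[NH:4]=[O:2]`. H2 leaves O2 and ends up on N1, which means that N1-H2 forms and O2-H2 breaks. N4-O9 breaks as well, and this cut separates the two products. C3-N1 drops to a single bond, C3-O9 rises to a double bond, and N4-O2 rises to a double bond. The reacting atoms N1, C3, O9, N4, O2 and H2 close a ring of six at the transition state.

Now the forecaster's reasoning. The forecaster pictured a cyclic shift of bonds in a single event. It reasoned that the link between the two heteroatoms N4 and O9 is a fragile one, and that this link should lengthen readily once negative charge builds up on O9. The forecaster argued that a cyclic route should cost less than simple homolysis of that link, and its barrier guess was built on that argument. The forecaster expected strong release of energy, since an amide carbonyl and a new bond from nitrogen to hydrogen would replace the fragile link. The forecaster concluded that the transition state should not be late. It thought that H2 would sit roughly midway between O2 and N1, and that N4-O9 would be stretched only in part. The forecaster held that this adds up to a central transition state.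

Next, the geometry from the calculation. The starting minimum has an O2-H2 distance of 0.98 Å at the reactant end of the path and an N4-O9 distance of 1.47 Å. At the saddle point the calculation gives N1-H2 at 1.36 Å and O2-H2 at 1.16 Å and N4-O9 at 1.77 Å at the transition state. The vibration there has a single imaginary frequency of 1152i cm-1, and N1-H2 makes up 57% of the stretching of the three forming and breaking bonds in the imaginary mode.

For how far the bonds have gone I need a convention: the charges are IAO charges and the bond orders are of Wiberg's kind, in the IAO basis, at B3LYP-D3(BJ)/def2-SVP. On that scale, the three forming and breaking bonds have made 39% of their change in bond order on average at the transition state. The calculation also gives a synchronicity of 0.95 at the transition state, and the path runs in one stage.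

Then the energies, and their convention: unless something else is named, an energy here is an electronic energy at M06-2X/def2-TZVP on geometries from B3LYP-D3(BJ)/def2-SVP in the gas phase, and a barrier is counted from the minimum at the reactant end of the path. The calculation gives a barrier of 14.7 kcal/mol in electronic energy above the minimum at the reactant end of the path at M06-2X/def2-TZVP//B3LYP-D3(BJ)/def2-SVP in the gas phase. For the whole step it gives a reaction energy of -17.3 kcal/mol in electronic energy between the minima at the two ends of the path at M06-2X/def2-TZVP//B3LYP-D3(BJ)/def2-SVP in the gas phase.

Verdicts, item by item. On the bond to the migrating hydrogen: the blind forecast of 1.30 Å for N1-H2 at the transition state came out 0.06 Å too short, which counts as a hit. On the bond that separates the fragments: the forecast of 1.80 Å for N4-O9 came out 0.03 Å too long, which counts as a hit. On the height of the climb: the blind forecast of 27.0 kcal/mol for the barrier in electronic energy above the minimum at the reactant end of the path at M06-2X/def2-TZVP//B3LYP-D3(BJ)/def2-SVP in the gas phase came out 12.3 kcal/mol too high. On where the saddle point sits along the path: the blind forecast that the transition state would be central does not hold: this is an early transition state.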